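How far along its path does the saddle point of this step lie, how does that go with the reaction energy, and does the step go with its class?

The answer begins at the reactant end of the path, before any bond has started to change. The step as drawn is `O=[C:1]1[CH:5]=[C:2](c2ccco2)[C@@H:9]1Cl>>O=[C:1]=[CH:5]/[C:2](c1ccco1)=[CH:9]/Cl`. The step drawn here, read from left to right, is an electrocyclic ring opening of a cyclobutenone to a vinylketene.

At this end the reactant is `O=[C:1]1[CH:5]=[C:2](c2ccco2)[C@@H:9]1Cl`, and its ring holds four carbon atoms. Going round that ring from C1 one meets C5, then C2, then C9, and C9 is bonded back to C1. C1 is the carbonyl carbon: it carries the oxygen by a double bond and has ring bonds to C5 and C9. C5 carries one hydrogen and is joined to C2 by the one carbon-carbon double bond of the ring. C2 carries the furan ring, attached through the furan carbon beside the furan oxygen. C9 is the saturated ring carbon, with one hydrogen and one chlorine, and it is drawn as a stereocentre. The chlorine therefore stands on one atom of the bond that breaks, and the carbonyl oxygen on the other.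

The other end of the path is `O=[C:1]=[CH:5]/[C:2](c1ccco1)=[CH:9]/Cl`, an open chain in which the four-membered ring is gone. Reading along it, the oxygen is double-bonded to C1, C1 is double-bonded to C5, C5 is singly bonded to C2, and C2 is double-bonded to C9.

Going from one structure to the other, C1-C9 breaks. That is the one bond broken, and no bond forms between atoms that were apart in the reactant. C1-C5 rises to a double bond. C2-C9 rises to a double bond. C5-C2 drops to a single bond. Every substituent stays where it was: the oxygen on C1, the hydrogen on C5, the furan ring on C2, the hydrogen and the chlorine on C9. The furan ring is the same in both structures, and none of its atoms is among those whose bonds change.

Counted from the minimum at the reactant end of the path, the energies are electronic, at B3LYP-D3(BJ)/def2-SVP in the gas phase; how far a bond has come is measured by the share made of its change in Wiberg bond order from end to end of the path. The step has a barrier of 22.8 kcal/mol and a reaction energy of +2.4 kcal/mol. The saddle point in numbers: C1-C9 2.13 Å (bond order 0.39). At the saddle point the breaking bond has come 60% of its way; its class, 632 steps computed alike, has a median of 59%, with eight of ten from 56% to 63%: this step lies inside that span. Cut in two at their median reaction energy, -1.5 kcal/mol, these steps part so: the half with the lower reaction energies has its saddle points at a median of 58%, the other half at 60%: in this class the bonds have come less far at the saddle points of the steps with the lower reaction energies; this step is of the half with the higher reaction energies. Three classes, computed alike and ordered by their median reaction energies, each with that median and, behind it, the median of how far the bonds have come at its saddle points: 165 steps of the kind a Curtius rearrangement: -47.7 kcal/mol, 35%; 614 steps of the kind a hetero-Diels-Alder reaction of a diene with a heterodienophile: -15.4 kcal/mol, 43%; this step's own class, 632 steps: -1.5 kcal/mol, 59%. On a next step of this step's class allow for 4 points to either side of the class's median: eight of ten or more of its steps lie within that; less far the lower that next step's reaction energy. At the more reliable ωB97M-V/def2-TZVP the median reaction energy for the Curtius rearrangement would be about -56 kcal/mol in place of -47.7 kcal/mol.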